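`FC(F)(F)[C:2]([CH:7]=[CH2:4])=[CH2:3].C1CC1[CH:1]=[O:9]`

Start with the ring of atoms in which the bonds change: C1, C3, C2, C7, C4 and O9, six reacting atoms that make up a ring at the saddle point, which has the exo shape. Where do they come from? Four of them, C3, C2, C7 and C4, belong to the diene `[CH2:4]=[CH:7][C:2](=[CH2:3])C(F)(F)F`, whose C2 carries the trifluoromethyl group. The other two, C1 and O9, are the carbonyl group of the aldehyde `[O:9]=[CH:1]C1CC1`, with a cyclopropyl ring on C1.

What has to happen? C3-C1 forms and C4-O9 forms. C3-C2 drops to a single bond, C7-C4 drops to a single bond, and C1-O9 drops to a single bond. C2-C7 rises to a double bond. You end at `FC(F)(F)C1=CCO[C@H](C2CC2)C1`.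

The saddle point and the minima on both sides were optimised at B3LYP-D3(BJ)/def2-SVP; every other level is a single point on those structures. How far does the barrier differ from level to level? You need a convention at this point: energies are given in electronic energy at B3LYP-D3(BJ)/def2-SVP in the gas phase, unless something else is named, and a barrier is counted from the separated molecules.

Take the dispersion term to begin with: at B3LYP-D3(BJ)/def2-SVP, in electronic energy, the D3(BJ) dispersion term lowers the barrier, counted from the separated molecules, by 7.1 kcal/mol. Now keep this recipe and change the basis set. What does that do? In the calculation, going from B3LYP-D3(BJ)/def2-SVP to B3LYP-D3(BJ)/def2-TZVP//B3LYP-D3(BJ)/def2-SVP, in electronic energy in the gas phase, raises the barrier, counted from the separated molecules, by 3.1 kcal/mol. Then comes the second family of levels, in two basis sets. For one of them, going from B3LYP-D3(BJ)/def2-SVP to M06-2X/6-31G(d)//B3LYP-D3(BJ)/def2-SVP, in electronic energy in the gas phase, raises the barrier, counted from the separated molecules, by 2.8 kcal/mol. For its partner, going from B3LYP-D3(BJ)/def2-SVP to M06-2X/6-311+G(d,p)//B3LYP-D3(BJ)/def2-SVP, in electronic energy in the gas phase, raises the barrier, counted from the separated molecules, by 4.7 kcal/mol.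

Those were the shifts. How high is the barrier itself in each case? Here you can set the values side by side: keeping the structures of the saddle point and of the minima on both sides as B3LYP-D3(BJ)/def2-SVP gave them, the barrier in electronic energy above the separated molecules in the gas phase is 23.6 kcal/mol at B3LYP-D3(BJ)/def2-SVP, 30.7 kcal/mol at B3LYP/def2-SVP, 26.7 kcal/mol at B3LYP-D3(BJ)/def2-TZVP, 28.3 kcal/mol at M06-2X/6-311+G(d,p) and 26.4 kcal/mol at M06-2X/6-31G(d).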